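Start with what stands where. In `COC(=O)[C:7]1=[CH:6]C[CH:4]=[CH:2]1` the five-membered ring carries the ester group on C7, and C7 has C6 and C2 as its ring neighbours. C6 and C4 are the ring carbons that take the new bonds, and the ring methylene links them. So the ester group stands right next to one reacting carbon. In `FC(F)C[CH:9]=[O:1]` the carbonyl carbon C9 carries a hydrogen and a difluoroethyl chain, and O1 is the aldehyde oxygen.

Written out, the step is `COC(=O)[C:7]1=[CH:6]C[CH:4]=[CH:2]1.FC(F)C[CH:9]=[O:1]>>COC(=O)[C:7]1=[CH:2][C@H:4]2C[C@@H:6]1[C@H:9](CC(F)F)[O:1]2`. As drawn, from left to right, this step is a hetero-Diels-Alder reaction of a diene with a heterodienophile.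

Two bonds form, C6-C9 and C4-O1. C7-C2 rises to a double bond, while C6-C7, C2-C4 and C9-O1 each drop to a single bond. At the transition state of this exo path the reacting atoms form a ring of six atoms.

From these structures the forecaster reasoned that the ester group would pull electron density out of the diene. It thought that the difluoroethyl chain would sharpen the aldehyde but would do nothing for the diene. The forecaster judged the carbonyl to be a poor partner with a strong carbon-oxygen double bond. The forecaster assumed that no acid would be there to activate the carbonyl. It expected all of this to show up in the barrier. For the whole step, the forecaster reasoned that two double bonds would be traded for two single bonds. It expected the oxygen-bridged bicyclic frame to give back part of that gain. The step should still end downhill.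

For what comes next, unless something else is named, barriers are counted from the separated molecules and given in electronic energy, in the gas phase, at ωB97M-V/def2-TZVP//B3LYP-D3(BJ)/def2-SVP. The calculation finds a barrier that comes to 20.4 kcal/mol above the separated molecules, in electronic energy at ωB97M-V/def2-TZVP//B3LYP-D3(BJ)/def2-SVP in the gas phase. The blind forecast of 27.0 kcal/mol for the barrier in electronic energy above the separated molecules at ωB97M-V/def2-TZVP//B3LYP-D3(BJ)/def2-SVP in the gas phase came out 6.6 kcal/mol too high.

Next comes a barrier that comes to 22.7 kcal/mol above the separated molecules, in electronic energy with zero-point energy at ωB97M-V/def2-TZVP//B3LYP-D3(BJ)/def2-SVP in the gas phase. The enthalpy of activation is the heat content of the transition state minus that of the starting materials, with vibrations and thermal motion counted in. This kind of energy shows a barrier that comes to 22.0 kcal/mol above the separated molecules, in enthalpy at ωB97M-V/def2-TZVP//B3LYP-D3(BJ)/def2-SVP in the gas phase. The harmonic treatment gives a barrier that comes to 35.9 kcal/mol above the separated molecules, in free energy (harmonic, 1 atm) at ωB97M-V/def2-TZVP//B3LYP-D3(BJ)/def2-SVP in the gas phase. Treating the low modes after Grimme yields a barrier that comes to 36.9 kcal/mol above the separated molecules, in free energy (low modes after Grimme, 1 atm) at ωB97M-V/def2-TZVP//B3LYP-D3(BJ)/def2-SVP in the gas phase. Passing to the other standard state yields a barrier that comes to 35.0 kcal/mol above the separated molecules, in free energy (low modes after Grimme, 1 M) at ωB97M-V/def2-TZVP//B3LYP-D3(BJ)/def2-SVP in the gas phase, and the harmonic treatment there has a barrier that comes to 34.1 kcal/mol above the separated molecules, in free energy (harmonic, 1 M) at ωB97M-V/def2-TZVP//B3LYP-D3(BJ)/def2-SVP in the gas phase.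

So far every count has started from the separated molecules. The other starting point is the complex that the two partners form. From it the calculation has a barrier that comes to 27.1 kcal/mol above the complex of the two partners, in electronic energy at ωB97M-V/def2-TZVP//B3LYP-D3(BJ)/def2-SVP in the gas phase. The same complex, with low modes after Grimme, stands beneath a barrier that comes to 29.3 kcal/mol above the complex of the two partners, in free energy (low modes after Grimme, 1 atm) at ωB97M-V/def2-TZVP//B3LYP-D3(BJ)/def2-SVP in the gas phase. Counted from the complex of the two partners the barrier in electronic energy at B3LYP-D3(BJ)/def2-SVP in the gas phase is 10.1 kcal/mol higher than counted from the separated molecules. The depth of the complex is no sharp number here: in a double-zeta basis close partners borrow each other's basis functions, and that lowers both the complex and the transition state by a few kcal/mol against the separated molecules.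

The step delivers a reaction energy that comes to -14.4 kcal/mol between the separate, relaxed molecules of the two sides, in electronic energy at ωB97M-V/def2-TZVP//B3LYP-D3(BJ)/def2-SVP in the gas phase. The blind forecast of -13.0 kcal/mol for the reaction energy in electronic energy between the separate, relaxed molecules of the two sides at ωB97M-V/def2-TZVP//B3LYP-D3(BJ)/def2-SVP in the gas phase came out 1.4 kcal/mol too high, which counts as a hit. The path closes with a reaction energy that comes to -7.8 kcal/mol between the minima at the two ends of the path, in electronic energy at ωB97M-V/def2-TZVP//B3LYP-D3(BJ)/def2-SVP in the gas phase. The geometry level has a reaction energy that comes to -2.2 kcal/mol between the minima at the two ends of the path, in electronic energy at B3LYP-D3(BJ)/def2-SVP in the gas phase.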